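Picture somebody handed nothing but the drawn structures, and ask what comes to mind. The forecaster thought at once of a ring of reacting atoms that would give up ethylene and dihydrogen. You can read the skeleton for yourself in the labelled reaction `C[CH2:3][CH:5](C=O)[CH2:2][CH3:8]>>C/[CH:3]=[CH:5]/C=O.[CH2:8]=[CH2:2].[H][H]`. The reactant `C[CH2:3][CH:5](C=O)[CH2:2][CH3:8]` carries the aldehyde group on C5. H3 sits on C3, and H8 sits on C8 of the ethyl arm. Between reactant and products C3-H3 breaks, C5-C2 breaks and C8-H8 breaks, while H3-H8 forms. In the drawings C3-C5 rises to a double bond, and C2-C8 rises to a double bond as well.

What did the forecaster make of this? The forecaster reasoned that the aldehyde group should help the cleavage of C5-C2, since the new double bond would stand in conjugation with the carbonyl group. It reasoned that the methyl group on C3 would add some stabilisation to the forming alkene. Against that, the forecaster argued that making a hydrogen molecule out of two carbon-hydrogen bonds should be costly, since the two hydrogens would have to come close while still bound. The overlap across the ring was expected to be poor. The forecaster concluded that the help from conjugation would not remove that cost, so that the barrier should be very high. And the look of the saddle point? The forecaster pictured a highly distorted transition state that should lie late. In it C5-C2 was expected to be largely broken, and C8-H8 was expected to be considerably stretched, with H8 leaning toward H3.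

The energies at ωB97X-D3/def2-TZVP are electronic energies with zero-point energy in the gas phase, each side as the set optimised it, the molecules of a side together as one complex: the energies and the saddle point come from the data set of Grambow, Pattanaik and Green, which checked that the motion of the imaginary mode fits the bonds that change and reports no path followed down from the saddle point. Ours, at B3LYP-D3(BJ)/def2-SVP on the set's geometries, are the bond orders (Wiberg, IAO basis), the IAO charges and any energy named at that level.

Now take the geometry, one bond at a time. The carbon-carbon bond to be cleaved appears as C5-C2 at 1.53 Å in the reactant. At the saddle point the optimised structure has C5-C2 at 2.44 Å at the transition state. On this distance: the forecast of 2.12 Å for C5-C2 came out 0.32 Å too short.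

What about the hydrogen on the ethyl arm? You find C8-H8 at 1.09 Å in the reactant, and beside it C8-H8 at 1.52 Å at the transition state. The forecast of 1.42 Å for C8-H8 came out 0.10 Å too short, which counts as a hit.

The other two bonds of the ring of six reacting atoms complete the picture. The saddle point shows C3-H3 at 1.50 Å and H3-H8 at 0.87 Å. For reference, the dihydrogen product has H3-H8 at 0.75 Å in the products' complex. The vibrational analysis gives a single imaginary frequency of 1177i cm-1.

How far has each bond come at the saddle point? The bond orders speak to that: C5-C2 has made 72% of its change in bond order at the transition state, and C8-H8 has made 66% of its change in bond order. For the pair around H3: C3-H3 has made 64% of its change in bond order, and H3-H8 has made 55% of its change in bond order. On the two carbon-hydrogen bonds: at the transition state, C8-H8 and C3-H3 are about equally far along. The two remaining carbon-carbon bonds of the ring show C3-C5 with a bond order of 1.46 at the transition state and C2-C8 with a bond order of 1.59. Over the whole set, the four forming and breaking bonds have made 64% of their change in bond order on average. As to where the saddle point stands between the two sides, the blind forecast that the transition state would be late holds: the transition state is late.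

That leaves the energies, and you want three of them. The step comes with a 49.2 kcal/mol reaction energy. For the way back there is a reverse barrier above the products' complex that comes to 39.7 kcal/mol. How high is the forward climb? The calculation finds a barrier of 88.8 kcal/mol above the reactant. For this height, the blind forecast of 88.0 kcal/mol for the barrier came out 0.8 kcal/mol too low, which counts as a hit.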